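`C[O:1][CH2:7][C:5](C)(N)[O:8]O>>C[O:1][C:5](C)(N)[CH2:7][O:8]O`

Which oxygen, the one of the methoxy group or the inner one of the hydroperoxy group, is most negative at the transition state of the three places?

As drawn, the molecule is a two-carbon chain: a methylene carbon holding a methoxy group, and beside it a carbon holding a methyl, an amino and a hydroperoxy group. The two oxygen groups change places. C5-O1 and C7-O8 form, C5-O8 and C7-O1 break, and the four reacting atoms make a ring of four at the transition state.

Reactant end of the path, transition state, product end: in that order, the labelled atoms' IAO charges, at B3LYP-D3(BJ)/def2-SVP, in e: C5 0.33, 0.33, 0.31; O8 -0.27, -0.43, -0.23; C7 -0.04, -0.03, -0.04; O1 -0.37, -0.54, -0.43.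

O8 is the hydroperoxy oxygen bonded to carbon, with the hydroxyl oxygen on its other side, and O1 is the ether oxygen that keeps its methyl group throughout; in the calculation, O8 is more negative at the transition state than at either end of the path: by 0.16 e than at the reactant end, by 0.20 e than at the product end; O1 is more negative at the transition state than at either end of the path: by 0.17 e than at the reactant end, by 0.11 e than at the product end. The carbons C5 and C7 lie between these two oxygens in the ring, and among the labelled atoms O8 and O1 have become more negative on the way to the transition state, by 0.16 e and 0.17 e, more than any other.

Once more in the order reactant end of the path, transition state, product end, the bonds that change have these Wiberg orders (IAO basis, at B3LYP-D3(BJ)/def2-SVP): C5-O1 0.01, 0.18, 0.88; C7-O8 0.02, 0.41, 0.97; C5-O8 0.87, 0.11, 0.03; C7-O1 0.98, 0.45, 0.03.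

C5 is the carbon with the methyl and amino groups, and both of its bonds to oxygen are exchanged in this step; at the transition state C5-O8, which breaks, has gone through 91% of its change in bond order, the most among the bonds that form or break, and C5-O1, which forms, through 20%, the least. C7 is the methylene carbon, bonded to two hydrogens and to C5. In the mode that belongs to the single imaginary frequency of 647i cm-1 at the transition state, C7-O1 and C7-O8 have the largest shares of the stretching of the four forming and breaking bonds: 47% and 47%.

The Wiberg orders of an atom's own changing bonds, summed at the reactant end of the path, then at the transition state, then at the product end: O8 (C7-O8 and C5-O8): 0.89, 0.52, 1.00, with its lowest value at the transition state; O1 (C5-O1 and C7-O1): 0.99, 0.63, 0.91, with its lowest value at the transition state.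

Lowest at the transition state, by 0.10 or more against both ends, in 95, neither lowest nor highest by that much in 5, highest in 0: that is how the sum of the orders of an atom's changing bonds stands in every 100 labelled atoms, in the steps computed for this set as this one was, that have two or more such bonds and are more negative at the transition state than at either end of the path; O8 is among the 95 with the lowest sum at the transition state; O1 is among the 95 with the lowest sum at the transition state.

For this swap of the methoxy and hydroperoxy groups the computed path has a barrier in electronic energy above the minimum at the reactant end of the path at ωB97M-V/def2-TZVP//B3LYP-D3(BJ)/def2-SVP in the gas phase that comes to 67.4 kcal/mol.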